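The question turns first on the bonds that form and break in this step: `O=S(=O)(c1cc[c:1]([I:2])cc1)[C@@H]1CO1.[Cu:3]<-1([N:4]2C(=O)CCC2)<-[n]2c(cccc2)-c2cccc[n]12>>[Cu:3]<-1(<-[n]2c(cccc2)-c2[n]1cccc2)([I:2])([c:1]1ccc(S([C@@H]2CO2)(=O)=O)cc1)[N:4]1C(CCC1)=O`. As the drawing has it, Cu3-C1 and Cu3-I2 form while C1-I2 breaks. What happens here is the cleavage of an aryl-halogen bond at a neutral copper complex, an oxidative addition. The two molecules make up one complex at the start. Energies and structures were taken from OrbMol v2 (a neural network potential). The ligands of Cu3 at the start include bipyridine and a deprotonated pyrrolidinone. The aryl ring carries I2 on C1 and, para to C1, a sulfonyl group bearing an epoxide ring. An arrow in the drawing is a bond whose two electrons come from the ligand. At the start the aryl halide lies beside the complex and is not bound to Cu3, so the barrier holds its whole approach.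

The forecaster saw the drawing, the kind of step, the method and a note on the starting form, and no number. The forecaster took the metal as an electron-rich copper centre, with the neutral chelate as a soft platform and the anionic amidate nitrogen N4 pushing charge onto Cu3, which raised its filled d orbitals and made a concerted insertion into C1-I2 feasible, although copper resisted the trivalent state and the climb looked substantial. It judged the para sulfonyl group strongly electron-withdrawing, lowering the aryl acceptor levels and stabilising charge flowing from the metal into the ring, and it counted the weak bond from iodine to carbon as a further help, with the epoxide a spectator. Against this, it reckoned that contacts between the arene and the complex in the starting minimum had to be partly given up, and that nothing screened the charge separation at the saddle point. It also took the reference level to penalise trivalent copper. The product, it argued, gained strong Cu3-C1 and Cu3-I2 bonds but lost the closed-shell comfort of the starting copper, which left it moderately uphill. It pictured a fairly late saddle point, with Cu3-C1 almost formed and C1-I2 well stretched.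

The calculation then followed the step from start to end. All three points were computed with paired spins, as a singlet. OrbMol v2 aims to copy ωB97M-V/def2-TZVPD; a small network trained at that level on similar steps corrected the electronic energies. The electronic energies hold no zero-point energy. The measure is gas-phase electronic energy, from the starting minimum. The path crosses a barrier of 17.2 kcal/mol. One conformer and arrangement of the partners was followed, and a lower one may exist. For the barrier the guess was 25.0 kcal/mol, 7.8 kcal/mol too high. The end lies 12.7 kcal/mol above the start. The guess for the end minus the start, 8.0 kcal/mol, turned out 4.7 kcal/mol too low.

Turning to the geometry, at the saddle point Cu3-C1 is 2.06 Å, in the product form 1.90 Å. On Cu3-C1 at the transition state the forecaster said 2.00 Å, which is 0.06 Å too short. In the reactant form C1-I2 is 2.09 Å, at the transition state 2.40 Å, in the product form 3.02 Å. The guess for C1-I2 in the transition state, 2.42 Å, turned out 0.02 Å too long. At the saddle point Cu3-I2 is 2.54 Å, in the product form 2.49 Å. At the transition state Cu3-N4 is 1.96 Å, in the product form 1.90 Å. At the saddle point the angle C1-Cu3-I2 is 62°, in the product form 86°, and at the saddle point the angle N4-Cu3-C1 is 92°, in the product form 85°. At the end of this step one nitrogen of the chelating ligand is held only loosely by copper.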